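Bonds to make and break, read from `CN(C)C(=O)[C:9]1=[C:7](C)[N:1](C)[C:10](=[O:2])[C:5]1=[O:8]>>CN(C)C(=O)[C:9](/[C:7](C)=[N:1]/C)=[C:5]=[O:8].[C-:10]#[O+:2]`: N1-C10 and C10-C5 break, and what gets made is multiple bonds between atoms that are already neighbours. As drawn, from left to right, this step is a loss of carbon monoxide from a pyrrole-2,3-dione to an imidoylketene. Left side is one molecule, `C[C:7]1=[C:9](C(=O)N(C)C)[C:5](=[O:8])[C:10](=[O:2])[N:1]1C`, a five-membered ring of N1, C10, C5, C9 and C7. N1 is the ring nitrogen, carrying a methyl group and bonded to C10 and C7. C10 and C5 are adjacent ring carbonyl carbons, with O2 on C10 and O8 on C5. C7 carries a methyl group, C9 carries the dimethylamide group, and C9-C7 is the ring's carbon-carbon double bond. Right side is two molecules. One is the open chain `C/[N:1]=[C:7](\C)[C:9](=[C:5]=[O:8])C(=O)N(C)C`. N1-C7 rises to a double bond, and C9-C7 drops to a single bond. C5-C9 rises to a double bond, which leaves C5 with two partners, C9 and O8, each joined by a double bond. The other molecule is `[C-:10]#[O+:2]`, carbon monoxide, where C10 and O2 are joined by a triple bond, with a formal negative charge on C10 and a formal positive charge on O2.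

The comparison is of electronic energies in the gas phase; by reaction energy is meant the difference between the separate, relaxed molecules of the two sides; the geometries come from B3LYP-D3(BJ)/def2-SVP and stay the same at both levels. The reaction energy of this step is 41.5 kcal/mol at B3LYP/def2-SVP, 45.8 kcal/mol at B3LYP-D3(BJ)/def2-SVP, a shift of +4.3 kcal/mol. Among the 226 steps counted for this class, the shift has its median at +3.9 kcal/mol; +3.4 kcal/mol to +4.2 kcal/mol holds eight of ten; this step, one of those counted, lies over that span. Given a further step of the class, its reaction energy at B3LYP/def2-SVP plus 3.9 kcal/mol stands for the one at B3LYP-D3(BJ)/def2-SVP, with a margin of 0.5 kcal/mol, that span's farthest reach from its median; the margin tells how well the one level can stand in for the other in this class, not how accurate either is. On this step: 41.5 kcal/mol plus 3.9 kcal/mol gives 45.4 kcal/mol, where B3LYP-D3(BJ)/def2-SVP gives 45.8 kcal/mol, 0.4 kcal/mol away, inside the margin; a step beyond the span's end nearer the median can still lie inside the margin, which is the span's longer side. With the geometries unchanged, a better level, ωB97M-V/def2-TZVP, gives this step a reaction energy of +35.6 kcal/mol.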